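In `CC[N+:3](=[CH2:9])[O-:8].CCC(=O)/[CH:5]=[CH:2]/C>>CCC(=O)[C@H:5]1[O:8][N:3](CC)[CH2:9][C@@H:2]1C`, the left-hand molecule carries an ethyl group on the positively charged N3, which is double-bonded to the unsubstituted terminal carbon C9 and single-bonded to the negatively charged O8. In its partner, the double bond C2-C5 bears a methyl group on C2 and a propanoyl group on C5.

As drawn, from left to right, this step is a 1,3-dipolar cycloaddition of a nitrone to an alkene.

The drawn product holds C9-C2 and O8-C5 as new bonds in a five-membered ring of O8, N3, C9, C2 and C5. C9-N3 and C2-C5 each drop to a single bond. On this path the reacting atoms form a ring of five atoms in an endo transition state, s-cis at the carbonyl group on C5.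

From these structures the forecaster reasoned that the conjugated ketone would lower the unfilled orbital of the alkene and make it a reasonable partner for the nitrone. The forecaster thought that the methyl group on C2 would slow the approach of C9. The need to twist substituents out of plane was expected to add to the barrier. The forecaster reasoned that two pi bonds would turn into two sigma bonds, so that the step should be strongly downhill. The cost of the new ring and the lost conjugation of the enone were expected to temper this gain.

The level is ωB97M-V/def2-TZVP//B3LYP-D3(BJ)/def2-SVP in the gas phase, the energies are given in electronic energy and a barrier is counted from the separated molecules, unless something else is named. The calculation finds a barrier that comes to 8.5 kcal/mol above the separated molecules, in electronic energy at ωB97M-V/def2-TZVP//B3LYP-D3(BJ)/def2-SVP in the gas phase. Concerning the height of this saddle point, the blind forecast of 17.0 kcal/mol for the barrier in electronic energy above the separated molecules at ωB97M-V/def2-TZVP//B3LYP-D3(BJ)/def2-SVP in the gas phase lies 8.5 kcal/mol over the calculated value.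

Zero-point energy is the vibrational energy that a molecule retains even in its lowest state. This correction brings a barrier that comes to 10.2 kcal/mol above the separated molecules, in electronic energy with zero-point energy at ωB97M-V/def2-TZVP//B3LYP-D3(BJ)/def2-SVP in the gas phase. The next kind of energy gives a barrier that comes to 9.5 kcal/mol above the separated molecules, in enthalpy at ωB97M-V/def2-TZVP//B3LYP-D3(BJ)/def2-SVP in the gas phase. The step to free energy brings a barrier that comes to 23.4 kcal/mol above the separated molecules, in free energy (harmonic, 1 atm) at ωB97M-V/def2-TZVP//B3LYP-D3(BJ)/def2-SVP in the gas phase. At B3LYP-D3(BJ)/def2-SVP in the gas phase, free energy (harmonic, 1 atm) in place of electronic energy raises the barrier, counted from the separated molecules, by 14.9 kcal/mol. The treatment of the low modes gives a barrier that comes to 24.0 kcal/mol above the separated molecules, in free energy (low modes after Grimme, 1 atm) at ωB97M-V/def2-TZVP//B3LYP-D3(BJ)/def2-SVP in the gas phase. The other standard state gives a barrier that comes to 21.5 kcal/mol above the separated molecules, in free energy (harmonic, 1 M) at ωB97M-V/def2-TZVP//B3LYP-D3(BJ)/def2-SVP in the gas phase. With the low-mode treatment included, that standard state gives a barrier that comes to 22.1 kcal/mol above the separated molecules, in free energy (low modes after Grimme, 1 M) at ωB97M-V/def2-TZVP//B3LYP-D3(BJ)/def2-SVP in the gas phase.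

The step leads to a stable ring. The two sides show a reaction energy of -32.1 kcal/mol between the separate, relaxed molecules of the two sides, in electronic energy at ωB97M-V/def2-TZVP//B3LYP-D3(BJ)/def2-SVP in the gas phase. The blind forecast of -30.0 kcal/mol for the reaction energy in electronic energy between the separate, relaxed molecules of the two sides at ωB97M-V/def2-TZVP//B3LYP-D3(BJ)/def2-SVP in the gas phase lies 2.1 kcal/mol over the calculated value. The path has a reaction energy of -23.0 kcal/mol between the minima at the two ends of the path, in electronic energy at ωB97M-V/def2-TZVP//B3LYP-D3(BJ)/def2-SVP in the gas phase. The same path has a reaction energy of -16.2 kcal/mol between the minima at the two ends of the path, in electronic energy at B3LYP-D3(BJ)/def2-SVP in the gas phase.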